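In the reaction `O=[N+]([O-])c1ccc([C:7]#[N+:5][CH2-:1])cc1.N#CC[N:2]=[CH2:8]>>N#CC[N:2]1[CH2:1][N:5]=[C:7](c2ccc([N+](=O)[O-])cc2)[CH2:8]1`, C7 carries a benzene ring with a nitro group in the para position, and C7 is triply bonded to N5, which bears a formal positive charge. N5 is joined to C1, a methylene end with a formal negative charge. In the other molecule, N2 carries a methylene group that bears a cyano group, and N2 is doubly bonded to C8, a methylene end. The step drawn here, read from left to right, is a 1,3-dipolar cycloaddition of a nitrile ylide to an imine. Partner A is `[CH2-:1][N+:5]#[C:7]c1ccc([N+](=O)[O-])cc1`, which bears C1, N5 and C7, and partner B is `[CH2:8]=[N:2]CC#N`, which bears N2 and C8.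

Two bonds form, C7-C8 and C1-N2, while C8-N2 drops to a single bond and C7-N5 drops to a double bond. The product contains a five-membered ring with two nitrogen atoms and three carbon atoms. The drawing leaves several questions open. How long are the new bonds at the saddle point, and how far has each come? Does an intermediate lie on the way? Which partner gives electrons to which? How high is the barrier, and where does the step end?

The optimised saddle point has C7-C8 at 2.19 Å and C1-N2 at 2.48 Å at the transition state. In the closed ring the same two contacts appear as a C7-C8 distance of 1.52 Å at the product end of the path and a C1-N2 distance of 1.47 Å. Bond orders are Wiberg bond orders in the IAO basis and charges are IAO charges, at B3LYP-D3(BJ)/def2-SVP. The saddle point carries C7-C8 with a bond order of 0.32 at the transition state and C1-N2 with a bond order of 0.21. The bonds already present at the reacting ends of the two partners show C8-N2 with a bond order of 1.64 and C1-N5 with a bond order of 1.51. On average the two forming bonds stand at 26% of their change in bond order, and the transition state is early. On the matter of an intermediate, the path runs in one stage.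

The direction of electron flow comes next, and the frontier orbitals are one place to look for it. Here the gap from the HOMO of partner A to the LUMO of partner B at B3LYP-D3(BJ)/def2-SVP, 5.0 eV, and the gap from the HOMO of partner B to the LUMO of partner A at B3LYP-D3(BJ)/def2-SVP, 5.1 eV, are about the same. The atoms of the C1-N2 contact offer a second view. On partner A, C1 has a charge of -0.28 e on C1 at the reactant end of the path and a charge of -0.18 e on C1 at the transition state. On partner B, N2 has a charge of -0.25 e on N2 at the reactant end of the path and a charge of -0.33 e on N2 at the transition state.

That leaves the energy of the passage. What follows is electronic energy at ωB97M-V/def2-TZVP on geometries from B3LYP-D3(BJ)/def2-SVP in the gas phase, with each barrier counted from the separated molecules, wherever nothing else is named. The calculation places the saddle point at a barrier that comes to 1.3 kcal/mol above the separated molecules, in electronic energy at ωB97M-V/def2-TZVP//B3LYP-D3(BJ)/def2-SVP in the gas phase. The same saddle point also corresponds to a barrier that comes to 6.0 kcal/mol above the complex of the two partners, in electronic energy at ωB97M-V/def2-TZVP//B3LYP-D3(BJ)/def2-SVP in the gas phase. The step ends in the ring with a -71.4 kcal/mol reaction energy between the separate, relaxed molecules of the two sides, in electronic energy at ωB97M-V/def2-TZVP//B3LYP-D3(BJ)/def2-SVP in the gas phase.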